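Two bonds change in `CC(C)(N)[N+:5](C)([O-:1])[CH2:7]C>>CC(C)(N)[N:5](C)[O:1][CH2:7]C`. C7-O1 forms. C7-N5 breaks. This step is classed by the bonds that change in it: a carbon-oxygen bond forms and a carbon-nitrogen bond breaks; the other members are steps that start from one molecule, taken from a public data set and computed anew, that share this pattern. The sorting looks at the changing bonds and at which of them share an atom, at nothing beyond in the molecule; the members hold up to 10 non-hydrogen atoms.

Note to self, keep the drawing straight. The reactant is an amine oxide of nine non-hydrogen atoms, neutral overall, drawn with charges on two neighbouring atoms: N5 is formally positive and O1 formally negative. N5 has four bonds. One goes to O1, a terminal oxygen that carries nothing else. One goes to a methyl group. One goes to C7, the methylene carbon of an ethyl group, and C7 bears a methyl group and two hydrogens besides. The fourth goes to a carbon with two methyl groups and a primary amino group on it, and that puts a second nitrogen two bonds away from N5. The two changing bonds share C7, and their other ends, N5 and O1, are directly bonded to each other. In the product, `C[CH2:7][O:1][N:5](C)C(C)(C)N`, the ethyl group is on oxygen: O1 now bears C7 and N5, N5 has three bonds, and both atoms are uncharged.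

In this class one molecule passes through the saddle point; level, geometries and harmonic frequencies: B3LYP-D3(BJ)/def2-SVP; an ideal gas, 298.15 K, 1 atm; barriers count from the minimum at the reactant end of the path. A Gibbs free energy of activation adds to the electronic barrier the changes in zero-point energy, thermal enthalpy and, times minus the temperature, entropy. This step's barrier goes from 56.4 kcal/mol in electronic energy to 53.4 kcal/mol in free energy: by -3.0 kcal/mol. Taken alone the entropy term amounts to -0.7 kcal/mol; with one molecule, translation is kept and rotation nearly so, and what changes is vibration. -2.3 kcal/mol is the median correction over 137 of the class's steps, and -3.4 kcal/mol to -0.6 kcal/mol holds four in five of them; the step told here lies inside that range. A margin of 1.7 kcal/mol around the electronic barrier less 2.3 kcal/mol took in at least four in five of these steps: keep it for a further step. On this step the rule predicts 54.1 kcal/mol, the calculation finds 53.4 kcal/mol, 0.7 kcal/mol away, inside the margin.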